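As drawn, the reactant `C=[CH:5][C@H:2](C)[C:8](=O)[O:7]C` carries four different groups on the stereocentre C2: a hydrogen, a methyl group, the vinyl group that begins at C5, and the ester carbon C8. C8 in turn bears the carbonyl oxygen and the methoxy oxygen O7. The products are `C[CH:2]=[C:8]=O` and `C=[CH:5][O:7]C`. To get from one side to the other, C2-C5 breaks, C8-O7 breaks, and C5-O7 forms, so that the methoxy group ends on the vinyl carbon. C2-C8 is drawn single in the reactant and gains double-bond character in the ketene. The four reacting atoms C2, C5, O7 and C8 make up a ring of four atoms at the transition state.

From the structures alone, the forecaster reasoned that an exchange of sigma bonds across four centres should lack any helpful orbital alignment. It reasoned that two strong bonds would have to be given up for two products that it judged to be weakly stabilised, and it therefore expected a very high barrier. For the sequence, the forecaster thought that the carbon-carbon bond should be the weaker link and would stretch before the ester bond lets go. The forecaster assumed that the ester bond would persist until the closing part of the path, so that the transition state should lie toward the products. The forecaster pictured one saddle point, but it expected two distinguishable stages: carbon-carbon cleavage and then oxygen transfer.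

Two conventions are needed to follow the computed path. For the energies, the level is B3LYP-D3(BJ)/def2-SVP in the gas phase and the energies are given in electronic energy, unless something else is named; a barrier is counted from the minimum at the reactant end of the path. For the bonds, by bond order is meant the Wiberg bond order in the IAO basis.

The place to look is the top of the profile, where all three forming or breaking bonds of the four-atom ring can be inspected side by side: 43% into the stretch of the path in which the bonds change, the electronic energy at B3LYP-D3(BJ)/def2-SVP in the gas phase stands at 93.5 kcal/mol above the minimum at the reactant end of the path; C5-O7 is 1.64 Å long (bond order 0.61), C2-C5 is 2.05 Å long (0.44), C8-O7 is 1.59 Å long (0.63). As for the saddle point, the transition state comes at 43% of the stretch of the path in which the bonds change. On its position, the blind forecast that the transition state would be late does not hold: judged by how far the bond changes have come, the transition state is central. For the two bonds that meet at the vinyl carbon, at the transition state, C5-O7 and C2-C5 are about equally far along.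

How are the three changes spread along the path? In the calculation, C5-O7 is half changed at 39% of the stretch of the path in which the bonds change, and C2-C5 is half changed at 40% of that stretch. For the ester bond, C8-O7 is half changed at 49% of that stretch. The sequence: the blind forecast that C2-C5 would change before C8-O7 along the path has the numbers leaning in its favour: they put C2-C5 ahead, though not by enough on every measure for a firm call. The forecast that the path would run in two stages does not hold: the path has a single stage.

What remains to inspect is the product end, where the question is how the enol ether and the ketene stand toward each other and what the energy is there: 99% into the stretch of the path in which the bonds change, the electronic energy at B3LYP-D3(BJ)/def2-SVP in the gas phase stands at 56.3 kcal/mol above the minimum at the reactant end of the path; C5-O7 is 1.37 Å long (bond order 1.00), C2-C5 is 2.68 Å long (0.02), C8-O7 is 2.22 Å long (0.09).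

The height of the profile is the last matter. The path itself yields a barrier in electronic energy above the minimum at the reactant end of the path at B3LYP-D3(BJ)/def2-SVP in the gas phase that comes to 93.5 kcal/mol. A single-point evaluation on the same geometries returns a barrier in electronic energy above the minimum at the reactant end of the path at ωB97M-V/def2-TZVP//B3LYP-D3(BJ)/def2-SVP in the gas phase that comes to 97.8 kcal/mol. Against the first of these values, the blind forecast of 62.0 kcal/mol for the barrier in electronic energy above the minimum at the reactant end of the path at B3LYP-D3(BJ)/def2-SVP in the gas phase came out 31.5 kcal/mol too low.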